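We start at the reactant end of the path, with both molecules on the board exactly as they are drawn, and we write the whole step out once: `COC(=O)[N-:6][N+:5](C)=[CH2:3].CN(C)[CH:7]=[CH2:4]>>COC(=O)[N:6]1[N:5](C)[CH2:3][C@@H:7](N(C)C)[CH2:4]1`. As drawn, from left to right, this step is a 1,3-dipolar cycloaddition of an azomethine imine to an alkene.

Let us read the left-hand partner atom by atom. N6 carries the methoxycarbonyl group and the formal negative charge. N5 is bonded to N6, carries a methyl group and the formal positive charge, and is joined by a double bond to C3, a methylene end. The right-hand partner, `[CH2:4]=[CH:7]N(C)C`, has a double bond between C7 and C4. C7 carries the dimethylamino group, and C4 is the other methylene end.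

Now we look across the arrow. On the right C3 is bonded to C7 and N6 is bonded to C4, so the two bonds that form are C3-C7 and N6-C4. C3-N5 drops to a single bond, and C7-C4 drops to a single bond. The product as drawn holds a five-membered ring with its two nitrogens side by side. The shape of the transition state on this path is endo, with the dimethylamino group as the reference group. What is still open we take up as the path reaches it.

To walk the path we fix our terms. Unless something else is named, an energy here is an electronic energy at B3LYP-D3(BJ)/def2-SVP in the gas phase, and a barrier is counted from the complex of the two partners. By bond order is meant the Wiberg bond order in the IAO basis.

We hold C3 and C7 in view, and N6 and C4 with them: at 2% of the stretch of the path in which the bonds change the electronic energy at B3LYP-D3(BJ)/def2-SVP in the gas phase is 8.0 kcal/mol above the complex of the two partners, with C3-C7 at 2.90 Å (bond order 0.05), N6-C4 at 2.63 Å (0.06).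

Where does the transition state lie? The transition state lies at 53% of the stretch of the path in which the bonds change. For that saddle point the calculation finds an 18.2 kcal/mol barrier in electronic energy above the complex of the two partners at B3LYP-D3(BJ)/def2-SVP in the gas phase, and beside it stands a 22.7 kcal/mol barrier in electronic energy above the complex of the two partners at ωB97M-V/def2-TZVP//B3LYP-D3(BJ)/def2-SVP in the gas phase.

How far have the bond changes come at that saddle point? Judged by how far the bond changes have come at the transition state, 38% on average (under 40% early, over 60% late), the transition state is early; the per cent of the stretch says where it lies on the way, which is another measure.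

Which of the two new bonds has come further there? C3-C7 and N6-C4 are about equally far along at the transition state.

And over the whole stretch, do C3-C7 and N6-C4 change together or one after the other? Along the path C3-C7 and N6-C4 change together. The path runs in one stage.

We turn back to C3-C7 and N6-C4 on the product side of the saddle point: at 100% of the stretch of the path in which the bonds change the electronic energy at B3LYP-D3(BJ)/def2-SVP in the gas phase is 15.9 kcal/mol below the complex of the two partners, with C3-C7 at 1.63 Å (bond order 0.92), N6-C4 at 1.59 Å (0.91). The point at 100% of that stretch is not the path's end: its energy stands 13.8 kcal/mol above the minimum at the product end of the path. Over the whole path we have a reaction energy in electronic energy between the minima at the two ends of the path at B3LYP-D3(BJ)/def2-SVP in the gas phase that comes to -29.7 kcal/mol.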